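Start with what the drawing settles before anything is computed. The azide `C=C[N:4]=[N+:9]=[N-:8]` carries a vinyl group on N4, has N9 in the middle of its chain, and ends in N8, which bears no substituent. The alkyne `CCCC[C:2]#[CH:7]` carries a butyl chain on C2, and C7 bears a hydrogen. What has to be known next is which atoms can meet, and the drawing allows two pairings.

The substituted carbon at terminal nitrogen path is drawn as `C=C[N:4]=[N+:9]=[N-:8].CCCC[C:2]#[CH:7]>>C=C[n:4]1[n:9][n:8][c:2](CCCC)[cH:7]1`: N4-C7 forms and N8-C2 forms. In its product `C=C[n:4]1[cH:7][c:2](CCCC)[n:8][n:9]1` the ring carbon next to N4 is C7, with its hydrogen, and the butyl chain stands on C2 beside N8. The substituted carbon at substituted nitrogen path is drawn as `C=C[N:4]=[N+:9]=[N-:8].CCCC[C:2]#[CH:7]>>C=C[n:4]1[n:9][n:8][cH:7][c:2]1CCCC`: N4-C2 forms and N8-C7 forms. In its product `C=C[n:4]1[n:9][n:8][cH:7][c:2]1CCCC` the ring carbon next to N4 is C2, and the vinyl group and the butyl chain stand on neighbouring ring atoms. Each product holds a five-membered ring of three nitrogens and two carbons.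

The same starting molecules and the same kinds of bond appear on both sides, and the question is what could tell the two paths apart. The forecaster reasoned that joining C2 to N4 would force the two groups toward each other in the transition state. It thought that this approach would carry a mild but real penalty. The forecaster expected a slight frontier-orbital preference for pairing C7 with N8. It judged that this preference would be too small to outweigh the penalty. The forecaster expected that the path with the substituted carbon at terminal nitrogen would have the lower barrier.

Any energy needs its terms stated: energies are given in electronic energy at ωB97M-V/def2-TZVP//B3LYP-D3(BJ)/def2-SVP in the gas phase and a barrier is counted from the separated molecules, unless something else is named. As for the barriers, the blind forecast that the substituted carbon at terminal nitrogen path would have the lower barrier does not hold: the barrier in electronic energy above the separated molecules at ωB97M-V/def2-TZVP//B3LYP-D3(BJ)/def2-SVP in the gas phase on the substituted carbon at substituted nitrogen path, 20.4 kcal/mol, and that on the substituted carbon at terminal nitrogen path, 20.9 kcal/mol, are about the same.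

A sceptic wants the separation between the two paths stated plainly. The barrier in electronic energy above the separated molecules at ωB97M-V/def2-TZVP//B3LYP-D3(BJ)/def2-SVP in the gas phase of the substituted carbon at terminal nitrogen path and that of the substituted carbon at substituted nitrogen path lie 0.5 kcal/mol apart, which counts as about the same. The substituted carbon at substituted nitrogen path and the substituted carbon at terminal nitrogen path lie too close to name a winner.

What do the two transition states look like, then? For the state of the bonds and atoms, by bond order is meant the Wiberg bond order in the IAO basis, by charge the IAO charge, at B3LYP-D3(BJ)/def2-SVP. The transition state is early in both paths. Taking the pairing of C7 with N4, N4-C7 has made 22% of its change in bond order at the transition state of the substituted carbon at terminal nitrogen path, and N8-C2 has made 23% of its change in bond order. At the transition state of the substituted carbon at terminal nitrogen path, N8-C2 and N4-C7 are about equally far along. Turning to the pairing of C2 with N4, N4-C2 has made 20% of its change in bond order at the transition state of the substituted carbon at substituted nitrogen path, and N8-C7 has made 25% of its change in bond order.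

What charge do the two alkyne carbons carry at these points? The calculation places -0.20 e on C7 at the transition state of the substituted carbon at terminal nitrogen path, beside -0.03 e on C2. The other pairing has -0.23 e on C7 at the transition state of the substituted carbon at substituted nitrogen path, beside 0.02 e on C2. For the azide atoms that take up the new bonds, the two paths are about the same in the charge on N4 and the charge on N8, all at the transition state.

Do the two products differ in energy? The reaction energy in electronic energy between the separate, relaxed molecules of the two sides at ωB97M-V/def2-TZVP//B3LYP-D3(BJ)/def2-SVP in the gas phase on the substituted carbon at substituted nitrogen path, -71.6 kcal/mol, and that on the substituted carbon at terminal nitrogen path, -72.0 kcal/mol, are about the same.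

A last question: how far do the barriers hang on the level of theory? The barrier in electronic energy above the separated molecules at B3LYP-D3(BJ)/def2-SVP in the gas phase on the substituted carbon at substituted nitrogen path, 14.1 kcal/mol, and that on the substituted carbon at terminal nitrogen path, 14.6 kcal/mol, are about the same.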